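`C/[CH:5]=[S+:6]/[O-:8].CC(C)(C)C(=O)[CH:1]=[CH2:4]`

What has to be made and broken among C1, C4, C5, S6 and O8 in `C/[CH:5]=[S+:6]/[O-:8].CC(C)(C)C(=O)[CH:1]=[CH2:4]>>CC(C)(C)C(=O)[C@H:1]1[C@H:5](C)[S:6][O:8][CH2:4]1`?

As drawn, from left to right, this step is a 1,3-dipolar cycloaddition of a sulfine (a thiocarbonyl oxide) to an alkene.

What does each partner bring? The sulfine `C/[CH:5]=[S+:6]/[O-:8]` has the row C5, S6, O8. C5 carries a methyl group and a hydrogen and is double-bonded to S6. S6 bears a formal positive charge, and O8, bonded to S6 alone, bears a formal negative charge.

The alkene `[CH2:4]=[CH:1]C(=O)C(C)(C)C` is a vinyl ketone. Its double bond joins C1 to C4. C4 is a methylene end with two hydrogens. C1 carries one hydrogen and the carbonyl carbon of the ketone, and a tert-butyl group stands on the far side of that carbonyl carbon.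

Which bonds are made? Two bonds form. C5-C1 joins the carbon of the sulfine to the alkene carbon that bears the ketone. O8-C4 joins the oxygen of the sulfine to the methylene end.

Which bonds give way? C5-S6 drops to a single bond, and C1-C4 drops to a single bond. S6-O8 is drawn single on both sides of the arrow, and the formal charges on S6 and O8 are absent from the product.

What is new in the product `C[C@@H:5]1[S:6][O:8][CH2:4][C@H:1]1C(=O)C(C)(C)C`? A ring of five atoms has closed through C1, C5, S6, O8 and C4. C1 now bears the ketone side chain and a hydrogen, C5 the methyl group and a hydrogen, and both are drawn as stereocentres.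

Counted from the separated molecules: electronic energies, gas phase, geometries from B3LYP-D3(BJ)/def2-SVP throughout. This step's numbers are for its exo transition state. This step's barrier is 16.4 kcal/mol at M06-2X/def2-TZVP and 16.6 kcal/mol at ωB97M-V/def2-TZVP: it moves by +0.2 kcal/mol. In its class, 423 steps computed alike, the same change comes to +0.3 kcal/mol in the median and to between -0.3 kcal/mol and +0.8 kcal/mol in eight of ten: this step lies inside that span. The class's median move, +0.3 kcal/mol, is small: what counts on a next step of this class computed alike is the allowance: the barrier at M06-2X/def2-TZVP with the median added came within 0.6 kcal/mol of the barrier at ωB97M-V/def2-TZVP in eight of ten or more of these steps. This step's own sum, 16.7 kcal/mol, misses its barrier at ωB97M-V/def2-TZVP by 0.1 kcal/mol: within the allowance.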